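What can be read off the drawing before any number is asked for? The reactant `[H]/N=C1/C[O:1][CH2:6][O:8]1` is a five-membered ring. C6 is a methylene carbon that sits between the two ring oxygens O1 and O8 and carries the hydrogens H6a and H6b. The imine group stands on the ring carbon next to O8 and has no bond to C6. The products are `[H][H]` and `[H]/N=C1/C[O+:1]=[C-:6][O:8]1`. Three bonds change as drawn: C6-H6a breaks, C6-H6b breaks, and H6a-H6b forms. The three reacting atoms C6, H6a and H6b make up a ring of three atoms at the transition state, and C6 is left with only its two oxygen neighbours.

What would one expect from this alone? The forecaster reasoned that taking two hydrogens off one saturated carbon should be costly, since two bonds to hydrogen would be given up for a single new one. It thought that the two oxygens would soften this cost by donating to the divalent carbon, and it still expected a very high barrier. The forecaster judged that the products would lie high above the reactant, so the transition state should stand close to the product geometry. It pictured an unsymmetrical departure, and it guessed that H6a would be the one to leave C6 ahead of H6b. With a single saddle between reactant and products, the path was expected to run in one stage.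

A sceptic needs conventions before numbers. On energies, barriers are counted from the minimum at the reactant end of the path; unless something else is named they are given in electronic energy, in the gas phase, at B3LYP-D3(BJ)/def2-SVP. On bonds, by bond order is meant the Wiberg bond order in the IAO basis, by charge the IAO charge.

Where do the three atoms stand at the top of the path, and how high is that top? For the triangle of C6, H6a and H6b the calculation finds that 32% into the stretch of the path in which the bonds change, the electronic energy at B3LYP-D3(BJ)/def2-SVP in the gas phase stands at 82.7 kcal/mol above the minimum at the reactant end of the path; H6a-H6b is 1.10 Å long (bond order 0.24), C6-H6a is 1.17 Å long (0.68), C6-H6b is 1.78 Å long (0.57). The climb comes out as a barrier of 82.7 kcal/mol in electronic energy above the minimum at the reactant end of the path at B3LYP-D3(BJ)/def2-SVP in the gas phase. A second method on the same geometry gives a barrier of 87.7 kcal/mol in electronic energy above the minimum at the reactant end of the path at ωB97M-V/def2-TZVP//B3LYP-D3(BJ)/def2-SVP in the gas phase. On the height, the blind forecast of 70.0 kcal/mol for the barrier in electronic energy above the minimum at the reactant end of the path at B3LYP-D3(BJ)/def2-SVP in the gas phase came out 12.7 kcal/mol too low.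

How far along is the saddle among the bond changes? According to the calculation, the transition state lies at 32% of the stretch of the path in which the bonds change. On its position, the blind forecast that the transition state would be late does not hold: judged by how far the bond changes have come, the transition state is early.

Which of the two hydrogens lets go of carbon ahead of the other? By the calculation, C6-H6b reaches half of its change at 40% of the stretch of the path in which the bonds change, and C6-H6a reaches half of its change at 45% of that stretch. For the new bond, H6a-H6b reaches half of its change at 46% of that stretch. On the sequence, the blind forecast that C6-H6a would change before C6-H6b along the path has the numbers leaning against it: they put C6-H6b ahead, though not by enough on every measure for a firm call.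

What remains to be checked is the product end, where the question is whether the hydrogen molecule is complete and what is left of its ties to C6. There the calculation finds that 97% into the stretch of the path in which the bonds change, the electronic energy at B3LYP-D3(BJ)/def2-SVP in the gas phase stands at 58.4 kcal/mol above the minimum at the reactant end of the path; H6a-H6b is 0.77 Å long (bond order 0.93), C6-H6a is 1.99 Å long (0.07), C6-H6b is 2.60 Å long (0.05).

Does anything along the way divide the path into separate parts? On its shape, the blind forecast that the path would run in one stage holds: along the path the bonds change in one stage.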